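Begin with the frontier orbitals of the two molecules in front of you: partner A is `C/[N:1]=[N+:9](\C)[N-:6]C(=O)C(F)(F)F`, which bears N1, N6 and N9, and partner B is `[CH2:3]=[CH:4]C`, which bears C3 and C4. Their filled levels come out as the HOMO of partner A at -7.0 eV at B3LYP-D3(BJ)/def2-SVP and the HOMO of partner B at -7.0 eV at B3LYP-D3(BJ)/def2-SVP. Their empty levels are the LUMO of partner A at -2.3 eV at B3LYP-D3(BJ)/def2-SVP and the LUMO of partner B at 0.4 eV at B3LYP-D3(BJ)/def2-SVP. Which pairing of filled and empty orbital lies closer? The gap from the HOMO of partner A to the LUMO of partner B at B3LYP-D3(BJ)/def2-SVP, 7.4 eV, is larger than the gap from the HOMO of partner B to the LUMO of partner A at B3LYP-D3(BJ)/def2-SVP, 4.7 eV.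

Now look at the step itself, with its atoms labelled: `C/[N:1]=[N+:9](\C)[N-:6]C(=O)C(F)(F)F.C[CH:4]=[CH2:3]>>C[N:1]1[N:9](C)[N:6](C(=O)C(F)(F)F)[CH2:3][C@@H:4]1C`. The step drawn here, read from left to right, is a 1,3-dipolar cycloaddition of an azimine to an alkene.

What can you read off the drawing? N1 carries a methyl group, the middle atom N9 carries another, and N6 carries the carbonyl group that bears the trifluoromethyl group. On the other side, C4 carries the methyl group and C3 is the methylene end. Two bonds have to form, N1-C4 and N6-C3. N1-N9 drops to a single bond, and C4-C3 drops to a single bond. N1, N9, N6, C3 and C4 then make up a ring of five atoms. What should you ask next? Does one new bond run ahead of the other, and where between the two ends of the path does the saddle point lie?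

The transition state in the calculation is exo, and the reacting atoms form a ring of five atoms there. The optimised structure has N1-C4 at 2.12 Å and N6-C3 at 2.16 Å at the transition state. The finished ring has N1-C4 at 1.47 Å at the product end of the path and N6-C3 at 1.47 Å.

You need a scale for progress. Charges are IAO charges and bond orders are Wiberg bond orders in the IAO basis, at B3LYP-D3(BJ)/def2-SVP. How far has each bond come? N1-C4 has made 38% of its change in bond order at the transition state, and N6-C3 has made 35% of its change in bond order. N1-C4 and N6-C3 are about equally far along at the transition state. Over the whole path, along the path N1-C4 and N6-C3 change together. And the position of the saddle point? The saddle point is early.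

Which partner gives electrons on the way there? Partner B has given up 0.10 e of charge at the transition state, and partner A has taken up 0.10 e of charge at the transition state.

Now for the energies. Energies are given in free energy (low modes after Grimme, 1 atm) at ωB97M-V/def2-TZVP//B3LYP-D3(BJ)/def2-SVP in the gas phase, unless something else is named, and a barrier is counted from the separated molecules. How high is the climb? The calculation gives a barrier of 26.1 kcal/mol in free energy (low modes after Grimme, 1 atm) above the separated molecules at ωB97M-V/def2-TZVP//B3LYP-D3(BJ)/def2-SVP in the gas phase. And where does the step end? Next comes a reaction energy in free energy (low modes after Grimme, 1 atm) between the separate, relaxed molecules of the two sides at ωB97M-V/def2-TZVP//B3LYP-D3(BJ)/def2-SVP in the gas phase that comes to -26.5 kcal/mol.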